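What does this step look like when the two ketenes meet, and how high is its barrier?

Start with the two partners, `C[C:9](Cl)=[C:7]=O` and `CC(C(C)C)=[C:5]=[O:1]`. In the first, C9 carries a methyl group and a chlorine atom. Next to it stands C7, which is bonded to C9 and to an oxygen, with a double bond on each side. In the second, C5 has the same arrangement: a double bond to O1 on one side, and on the other a double bond to a carbon that carries a methyl group and an isopropyl group. So each partner is a ketene, and each has a central carbon with two neighbours, C7 in one and C5 in the other.

Now the product, `C/C(C(C)C)=[C:5]1/[C@@:9](C)(Cl)[C:7](=O)[O:1]1`. It holds a four-membered ring with one oxygen in it. Going round that ring from C5, one meets C9, C7, O1 and then C5 again. Two bonds are new: C9-C5 forms and C7-O1 forms. Read as a pairing, the end carbon of one ketene binds the central carbon of the other, and the oxygen of that other ketene binds the central carbon of the first. C9-C7 and C5-O1 are double in the partners, and each drops to a single bond. C7 keeps the oxygen it came with, now as the carbonyl group of a lactone, and O1 is the ring oxygen. C5 keeps its double bond to the carbon with the methyl and isopropyl groups, and that double bond lies outside the ring. C9 now has four different neighbours: the methyl group, the chlorine, C7 and C5. It is a stereocentre, drawn with one configuration. All of this belongs to one step, running from the complex of the two partners through one saddle point to the product.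

How high is that saddle point?

Each number in a solvent rests on single points at the gas-phase geometries, in electronic energy at B3LYP-D3(BJ)/def2-SVP, and is set against the gas phase; the barrier is counted from the complex of the two partners; up to 0.5 kcal/mol counts as about the same. The calculation finds a barrier of 25.3 kcal/mol in the gas phase. For acetonitrile, the conductor-like model lowers the barrier by 0.8 kcal/mol; SMD lowers it by 0.7 kcal/mol. For toluene, the conductor-like model lowers the barrier by 0.4 kcal/mol; SMD lowers it by 0.3 kcal/mol: both count as about the same as in the gas phase. Between the two solvents in the conductor-like model the barrier differs by 0.4 kcal/mol, which counts as about the same. The chlorine stays on C9, and the isopropyl group stays on its carbon outside the ring. The charges are IAO charges. The labelled atoms are C9, the carbon bearing the methyl group and the chlorine, C7 and C5, the central carbons of the two ketenes, and O1, the oxygen on C5; at them C9-C5 and C7-O1 form, and C9-C7 and C5-O1 each drop to a single bond. Signs aside, the labelled atoms bear about as much charge at the transition state as at the reactant end of the path. In every 100 steps computed alike whose labelled atoms bear about as much charge, signs aside, at the transition state, acetonitrile in the conductor-like model lowers the barrier in 51, raises it in 16 and leaves it about the same in 33: this step belongs to the 51 with the lower barrier; in SMD acetonitrile lowers this step's barrier.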